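We have two bonds to make in `CO[c:6]1[cH:2][cH:3]o[cH:5]1.CC/[CH:4]=[N:1]/C>>CC[C@@H:4]1[C@@H:3]2O[C@@H:5]([C:6](OC)=[CH:2]2)[N:1]1C`: C3-C4 and C5-N1. Along the way, C4-N1 drops to a single bond, C3-C2 drops to a single bond, C6-C5 drops to a single bond, and C2-C6 rises to a double bond. Let us read the partners on the board. On the left stands a five-membered ring of four carbons and one oxygen, with a methoxy group on C6, and C3 and C5 are the two ring carbons bonded to that oxygen. The other partner carries an ethyl group on C4 and a methyl group on N1. In the product, the ring through C3, C4, N1, C5, C6 and C2 holds six atoms, and the oxygen bridges C3 and C5.

The step drawn here, read from left to right, is a hetero-Diels-Alder reaction of a diene with a heterodienophile. The transition state we take up is the exo one, and its reacting atoms form a ring of six atoms.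

How high is this saddle point? When we say "the barrier", which number do we mean, given one saddle point and several ways of counting its energy? How far does each kind of energy move that number? And where does the step end?

We need a convention on the board. Energies are given in electronic energy at ωB97M-V/def2-TZVP//B3LYP-D3(BJ)/def2-SVP in the gas phase and a barrier is counted from the separated molecules, unless something else is named. For our saddle point the calculation gives a barrier that comes to 26.9 kcal/mol above the separated molecules, in electronic energy at ωB97M-V/def2-TZVP//B3LYP-D3(BJ)/def2-SVP in the gas phase. That is our starting line, and now we walk through the kinds of energy one at a time, keeping the same saddle point and the same two partners.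

Zero-point energy is the next entry, and with it we write a barrier that comes to 28.4 kcal/mol above the separated molecules, in electronic energy with zero-point energy at ωB97M-V/def2-TZVP//B3LYP-D3(BJ)/def2-SVP in the gas phase. Enthalpy comes next, and here we write a barrier that comes to 27.6 kcal/mol above the separated molecules, in enthalpy at ωB97M-V/def2-TZVP//B3LYP-D3(BJ)/def2-SVP in the gas phase.

Now we turn to the quantity that carries the temperature. The free energy of activation is the difference in Gibbs free energy between the transition state and the separated reactants, the quantity that enters the rate constant in transition-state theory. Taking it in the harmonic treatment, we arrive at a barrier that comes to 42.0 kcal/mol above the separated molecules, in free energy (harmonic, 1 atm) at ωB97M-V/def2-TZVP//B3LYP-D3(BJ)/def2-SVP in the gas phase. The low modes are the next choice on the board, and the treatment after Grimme brings a barrier that comes to 42.3 kcal/mol above the separated molecules, in free energy (low modes after Grimme, 1 atm) at ωB97M-V/def2-TZVP//B3LYP-D3(BJ)/def2-SVP in the gas phase.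

The last choice we have is the standard state. Moving the harmonic treatment to the molar standard state brings a barrier that comes to 40.1 kcal/mol above the separated molecules, in free energy (harmonic, 1 M) at ωB97M-V/def2-TZVP//B3LYP-D3(BJ)/def2-SVP in the gas phase. The same move for the treatment after Grimme brings a barrier that comes to 40.5 kcal/mol above the separated molecules, in free energy (low modes after Grimme, 1 M) at ωB97M-V/def2-TZVP//B3LYP-D3(BJ)/def2-SVP in the gas phase.

That leaves the question of where the step leads. The step ends in a -1.3 kcal/mol reaction energy between the minima at the two ends of the path, in electronic energy at B3LYP-D3(BJ)/def2-SVP in the gas phase. The step shows a -6.7 kcal/mol reaction energy between the minima at the two ends of the path, in electronic energy at ωB97M-V/def2-TZVP//B3LYP-D3(BJ)/def2-SVP in the gas phase.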